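In `C/[N:7]=[C:1](\C(F)F)[N:4]=[N+:6]=[N-:2]>>C[n:7]1[c:1](C(F)F)[n:4][n:6][n:2]1`, where between reactant and product does the transition state lie, and how high is it?

The step drawn here, read from left to right, is an azide-tetrazole ring closure.

Start with the drawn reactant. A methyl group sits on N7, which is doubly bonded to C1. C1 carries a difluoromethyl group and, through N4, the azide chain, which runs on through N6 to the terminal N2. That chain is drawn with a formal positive charge on N6 and a formal negative charge on N2. The product is a five-membered ring of four nitrogen atoms and one carbon, and it keeps both the methyl group and the difluoromethyl group.

Comparing the two drawings, one bond forms: N7-N2 closes the ring. No bond breaks. C1-N4 gains double-bond character, and N7-C1 and N4-N6 give up double-bond character. What becomes of N6-N2 is a further matter to put to the calculation.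

Three questions remain open. How far has the new bond come at the transition state? Where do the other bonds stand at that point? Which of the two atoms that meet bears the greater negative charge?

The charges are IAO charges and the bond orders are of Wiberg's kind, in the IAO basis, at B3LYP-D3(BJ)/def2-SVP.

The distance between the closing atoms comes first. The optimised saddle point has an N7-N2 distance of 2.19 Å at the transition state, against an N7-N2 distance of 1.34 Å at the product end of the path. For the new bond, the calculation finds a bond order of 0.34 for N7-N2 at the transition state. N7-N2 has made 23% of its change in bond order. For three of the remaining bonds, the same structure has a bond order of 1.13 for C1-N4, a bond order of 1.76 for N7-C1 and a bond order of 2.23 for N6-N2.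

Now the two atoms that meet. The starting structure has a charge of -0.29 e on N7 at the reactant end of the path and a charge of -0.11 e on N2. The saddle point then has a charge of -0.23 e on N7 at the transition state and a charge of -0.05 e on N2.

These numbers place the saddle point on the path: this is an early transition state. As for its form, the path has a single stage.

The remaining matter is the energy. Here, what follows is electronic energy at ωB97M-V/def2-TZVP on geometries from B3LYP-D3(BJ)/def2-SVP in the gas phase wherever nothing else is named, with each barrier counted from the minimum at the reactant end of the path. The climb to the saddle point comes out as a barrier in electronic energy above the minimum at the reactant end of the path at ωB97M-V/def2-TZVP//B3LYP-D3(BJ)/def2-SVP in the gas phase that comes to 13.8 kcal/mol. The step ends with a -23.6 kcal/mol reaction energy in electronic energy between the minima at the two ends of the path at ωB97M-V/def2-TZVP//B3LYP-D3(BJ)/def2-SVP in the gas phase.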